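Notes on `C/[N:9]=[N+:2](\C)[N-:4]C1CCC1.FC(F)(F)[C:7]#[CH:5]>>C[N:9]1[N:2](C)[N:4](C2CCC2)[CH:5]=[C:7]1C(F)(F)F`, going from the structures as drawn.

Start with the groups. One reactant is a chain of three nitrogens, N9, N2 and N4, and each carries one substituent: a methyl group on N9, another methyl group on the middle atom N2, and a cyclobutyl group on N4. The cyclobutyl ring is four-membered, and one of its carbons sits directly on N4. Within the chain, N9-N2 is drawn double and N2-N4 single. The formal charges are a plus on N2 and a minus on N4. So the two ends of the chain are different: N9 is the doubly bonded end, and N4 is the end with the minus.

The other reactant is a terminal alkyne. C7 carries the trifluoromethyl group and C5 carries a hydrogen, so this partner has two different ends as well.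

Now, which end meets which? The product as drawn pairs N9 with C7 and N4 with C5. That puts the methyl-bearing N9 on the carbon with the trifluoromethyl group, and the cyclobutyl-bearing N4 on the carbon with the hydrogen. Two bonds form, N9-C7 and N4-C5, and none breaks.

Walk around the product: N9, N2, N4, C5, C7, then back to N9. That is a five-membered ring with three nitrogens in a row, and each nitrogen keeps its substituent. The one double bond left in the ring is C5-C7, and the formal charges of the chain are gone.

At the saddle point of this step, the reacting atoms form a ring of five atoms. How high is the step?

Energies are electronic, at B3LYP-D3(BJ)/def2-SVP; the barrier is counted from the complex of the two partners; each number in a solvent rests on single points at the gas-phase geometries and is set against the gas phase; 0.5 kcal/mol or less counts as about the same. The step has a barrier of 14.6 kcal/mol in the gas phase. The conductor-like model raises the barrier by 0.9 kcal/mol in acetonitrile and raises it by 0.5 kcal/mol in toluene: the second counts as about the same as in the gas phase. SMD raises the barrier by 0.7 kcal/mol in acetonitrile and leaves it unchanged to the tenth of a kcal/mol in toluene: the second counts as about the same as in the gas phase. For each solvent the two continuum models, the conductor-like one and SMD, give barriers within 0.5 kcal/mol of each other. By charge is meant the IAO charge. The labelled atoms are the three chain nitrogens N9, N2 and N4 and the two alkyne carbons C5 and C7; at them N9-C7 and N4-C5 form, N9-N2 drops to a single bond, C5-C7 drops to a double bond, and N2-N4 is drawn single on both sides. At the transition state the labelled atoms bear 0.20 e less charge, signs aside, than at the reactant end of the path. Of every 100 steps computed alike whose labelled atoms bear over 0.10 e less charge, signs aside, at the transition state, acetonitrile in the conductor-like model lowers the barrier in 31, leaves it about the same in 35 and raises it in 34: this step is one of the 34 with the higher barrier; in SMD acetonitrile raises this step's barrier.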